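`O=c1o[cH:2][cH:6][cH:8][cH:4]1.COC[CH:5]=[CH2:9]`

Which bonds have to be made and broken at C2, C4, C5 and C9? Start from the drawing: `O=c1o[cH:2][cH:6][cH:8][cH:4]1.COC[CH:5]=[CH2:9]>>COC[C@H:5]1[C@H:2]2OC(=O)[C@H:4]([CH:8]=[CH:6]2)[CH2:9]1`. The step drawn here, read from left to right, is a Diels-Alder reaction of a 2-pyrone with an alkene. The left side holds two molecules. The pyrone is a ring of five carbons and one oxygen, with a carbonyl group on the carbon next to that oxygen. C2 is the ring carbon on the other side of the oxygen, C4 is the ring carbon on the other side of the carbonyl carbon, and C6 and C8 lie between them. The alkene is a short ether: C9 is its methylene end, and C5 carries a methoxymethyl group and one hydrogen. The new bonds are C4-C9 and C2-C5, which join the methylene end to the carbon beside the carbonyl, and C5 to the carbon beside the ring oxygen. Each bond that is gone is the second bond of a double bond: C9-C5 drops to a single bond, as do C4-C8 and C6-C2. C8-C6 rises to a double bond. The product is one bridged lactone, with C2 and C4 as bridgeheads, linked by three two-atom bridges: the ring oxygen with the carbonyl carbon, C6 with C8, and C5 with C9. All energies are electronic energies in the gas phase; by reaction energy is meant the difference between the separate, relaxed molecules of the two sides; one set of geometries, optimised at B3LYP-D3(BJ)/def2-SVP, serves both levels. The reaction energy of this step is -28.9 kcal/mol at B3LYP-D3(BJ)/def2-SVP, -22.2 kcal/mol at B3LYP-D3(BJ)/def2-TZVP, a shift of +6.7 kcal/mol. In this class, with 317 steps counted, the shift has its median at +7.0 kcal/mol; +6.2 kcal/mol to +8.4 kcal/mol holds eight of ten; among those counted, this step lies inside that span. Given a further step of the class, the estimate of the reaction energy at B3LYP-D3(BJ)/def2-TZVP is the value at B3LYP-D3(BJ)/def2-SVP plus 7.0 kcal/mol, allowing 1.4 kcal/mol, as far as that span reaches from the median; what the margin covers is the shift's spread among the counted steps, not the error of either level. Applied to this step, the rule turns -28.9 kcal/mol into -21.9 kcal/mol (plus 7.0 kcal/mol); the calculation at B3LYP-D3(BJ)/def2-TZVP has -22.2 kcal/mol; 0.3 kcal/mol apart, inside the margin. On the same geometries the more reliable ωB97M-V/def2-TZVP gives this step a reaction energy of -33.2 kcal/mol.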